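`C[Si](C)(C)O/[CH:2]=[CH:3]/[CH:7]=[CH2:1].N#C[C:6]#[C:4]C#N>>C[Si](C)(C)O[C@@H:2]1[CH:3]=[CH:7][CH2:1][C:6](C#N)=[C:4]1C#N`

`CC(C)(C)/[CH:2]=[CH:3]/[CH:7]=[CH2:1].N#C[C:6]#[C:4]C#N>>CC(C)(C)[C@@H:2]1[CH:3]=[CH:7][CH2:1][C:6](C#N)=[C:4]1C#N`

The two reactions drawn here belong to one class: read from left to right, each is a Diels-Alder reaction with an alkyne as the dienophile.

The single change between the two drawings is the group on C2: trimethylsiloxy in the trimethylsiloxy member, tert-butyl in the tert-butyl member. In the trimethylsiloxy member, an oxygen joins C2 to a silicon carrying three methyl groups. In the tert-butyl member, C2 bears a quaternary carbon carrying three methyl groups. Everything else in the drawings is the same, so the rest of these notes covers both members at once.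

The diene chain runs C2, C3, C7, C1, with C3-C2 and C1-C7 drawn double and C1 as the unsubstituted methylene end. The partner is dicyanoacetylene: C6 and C4 are the alkyne carbons, each carrying a cyano group.

Two bonds form: C1-C6 and C2-C4. No bond is drawn as breaking outright. C3-C2 drops to a single bond. C1-C7 drops to a single bond. C7-C3 rises to a double bond. C6-C4 drops to a double bond.

Note for later: the varied group stands directly on a reacting atom. C2 is one end of the diene and takes a new bond in this step.

Each product is a cyclohexadiene, a six-membered ring of C2, C3, C7, C1, C6 and C4. C1 is a ring methylene, both cyano groups stay on C6 and C4, and C2 is a stereocentre drawn with one configuration.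

At 1.0 kcal/mol or less a gap counts as too close to call; every barrier below is an electronic energy in the gas phase; no structure is optimised anew for either level: the geometries are those of B3LYP-D3(BJ)/def2-SVP; the zero of both barriers is the separated molecules.

At B3LYP-D3(BJ)/def2-SVP the barrier is 3.3 kcal/mol for the trimethylsiloxy member and 11.2 kcal/mol for the tert-butyl member; between the two lies a gap of 7.9 kcal/mol, the trimethylsiloxy member being the lower.

At B3LYP-D3(BJ)/def2-TZVP, the trimethylsiloxy member has a barrier of 6.7 kcal/mol and the tert-butyl member one of 13.1 kcal/mol: the two lie 6.4 kcal/mol apart, and the trimethylsiloxy member has the lower barrier.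

Set against B3LYP-D3(BJ)/def2-SVP, B3LYP-D3(BJ)/def2-TZVP moves the trimethylsiloxy member's barrier by +3.4 kcal/mol and the tert-butyl member's by +1.9 kcal/mol; the gap between the two, counted as the tert-butyl member's barrier less the trimethylsiloxy member's, changes from +7.9 kcal/mol to +6.4 kcal/mol, by 1.5 kcal/mol.

Across 215 counted pairs of 239 reactions in this class, a gap moves by 0.2 kcal/mol in the median where a barrier moves by 2.5 kcal/mol (sizes alone), and by 0.5 kcal/mol or less in eight pairs of ten; 138 of the pairs have a gap that is called at B3LYP-D3(BJ)/def2-SVP: at B3LYP-D3(BJ)/def2-TZVP the order is kept in 124 of these, turned round in none and too close to call in 14; this pair is one of those counted.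

With a further pair of the class in view, take the gap at B3LYP-D3(BJ)/def2-SVP as the estimate of the gap at B3LYP-D3(BJ)/def2-TZVP, usually to within 0.5 kcal/mol; a barrier by itself moves by 2.5 kcal/mol in the median, at least twice as far as a gap (0.2 kcal/mol); these numbers are on the change of level alone, not on how true either level is.

Here the gap moves by 1.5 kcal/mol, which is beyond the allowance of 0.5 kcal/mol; the pair's order holds: the trimethylsiloxy member has the lower barrier at B3LYP-D3(BJ)/def2-SVP and at B3LYP-D3(BJ)/def2-TZVP.

How often such an estimate holds was counted on some computed cases of the class; for further cases it may hold less often.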